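`[F:1][C:2][F:7].CCC(=O)C(C)(C)[C:9]#[CH:5]>>CCC(=O)C(C)(C)[C:9]1=[CH:5][C:2]1([F:1])[F:7]`

`[F:1][C:2][F:7].CC(C)(c1ccccc1)[C:9]#[CH:5]>>CC(C)(c1ccccc1)[C:9]1=[CH:5][C:2]1([F:1])[F:7]`

The two reactions drawn here belong to one class: read from left to right, each is an addition of a singlet carbene to an alkyne (a cyclopropene forms).

The single change between the two structures is one group: the propanoyl member carries a propanoyl group where the phenyl member carries a phenyl group. The rest of the alkyne is the same in both. It is a terminal alkyne, with C5 bearing the hydrogen and C9 as the internal carbon, and C9 is bonded to a quaternary carbon that holds two methyl groups and the varied group. In the propanoyl member that group is attached through its carbonyl carbon, which also bears an ethyl group; in the phenyl member it is attached through a carbon of the six-membered benzene ring. The varied group stands on no reacting atom but on an atom next to one: the quaternary carbon lies between it and C9. The other partner in both reactions is difluorocarbene, whose carbon C2 bears F1 and F7. Two bonds form, C2-C5 and C2-C9, and no bond breaks. C5-C9, triple in the alkyne, is a double bond in the product. Each product is a cyclopropene: a three-membered ring of C2, C5 and C9, with both fluorines on C2, the hydrogen on C5 and the quaternary carbon on C9.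

Both members' barriers are counted from the separated molecules; gaps of 1.0 kcal/mol or less are left uncalled; no structure is optimised anew for either level: the geometries are those of B3LYP-D3(BJ)/def2-SVP; electronic energy and the gas phase apply to every barrier here. The propanoyl member comes to a barrier of 3.8 kcal/mol at B3LYP-D3(BJ)/def2-SVP, the phenyl member to one of 5.7 kcal/mol; the propanoyl member's is the lower by 1.9 kcal/mol. The barriers at B3LYP-D3(BJ)/def2-TZVP are 7.5 kcal/mol for the propanoyl member and 8.5 kcal/mol for the phenyl member; with 1.0 kcal/mol between the two, the barriers are too close to call. The propanoyl member's barrier moves by +3.7 kcal/mol from B3LYP-D3(BJ)/def2-SVP to B3LYP-D3(BJ)/def2-TZVP, the phenyl member's by +2.8 kcal/mol; the phenyl member's barrier less the propanoyl member's makes a gap of +1.9 kcal/mol before the change and of +1.0 kcal/mol after, a move of 0.9 kcal/mol. For the 84 pairs counted in this class, which 41 reactions make up, by size, the median move is 2.9 kcal/mol for a barrier and 0.3 kcal/mol for a gap, and eight gaps of ten move by 0.7 kcal/mol or less; 36 of the pairs have a gap that is called at B3LYP-D3(BJ)/def2-SVP: at B3LYP-D3(BJ)/def2-TZVP the order is kept in 19 of these, turned round in none and too close to call in 17; this pair is one of those counted. For a further pair of this class, what the gap is at B3LYP-D3(BJ)/def2-SVP serves as the estimate at B3LYP-D3(BJ)/def2-TZVP, and eight of ten stay within 0.7 kcal/mol of that; a barrier by itself moves by 2.9 kcal/mol in the median, at least twice as far as a gap (0.3 kcal/mol); these numbers are on the change of level alone, not on how true either level is. This pair's own move of the gap, 0.9 kcal/mol, lies beyond the 0.7 kcal/mol that covers eight cases of ten; the propanoyl member has the lower barrier at B3LYP-D3(BJ)/def2-SVP; at B3LYP-D3(BJ)/def2-TZVP the two are too close to call.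

How often such an estimate holds was counted on some computed cases of the class; for further cases it may hold less often.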